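`FC(F)(F)[C:8](=[NH:7])[O:4][CH2:5]/[CH:3]=[CH:1]\C1CCC1`

A: Take the ring of six reacting atoms at the saddle point: N7, C8, O4, C5, C3 and C1, arranged as a chair. The step as drawn is `FC(F)(F)[C:8](=[NH:7])[O:4][CH2:5]/[CH:3]=[CH:1]\C1CCC1>>FC(F)(F)[C:8]([NH:7][C@H:1](C1CCC1)[CH:3]=[CH2:5])=[O:4]`.

B: Read the two sides for me. Which bonds change?

A: On the left, C8 carries the trifluoromethyl group, O4 joins C8 to C5, and C1 bears the cyclobutyl ring. On the right, N7 is bonded to both C1 and C8. N7-C1 forms and O4-C5 breaks. C8-O4 rises to a double bond. C5-C3 rises to a double bond. N7-C8 drops to a single bond. C3-C1 drops to a single bond.

B: What class of step is that?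

A: As drawn, from left to right, this step is a [3,3]-sigmatropic rearrangement of an allylic imidate to an amide (the Overman type).

B: Where do the geometries come from?

A: The saddle point and the minima on both sides were optimised at B3LYP-D3(BJ)/def2-SVP. Every other level is a single point on those geometries.

B: So two questions are open. How high is the barrier at each level, and how far apart do the levels place it? What is the convention for the energies?

A: Here energies are given in electronic energy at B3LYP-D3(BJ)/def2-SVP in the gas phase and a barrier is counted from the reactant at its lowest located minimum, unless something else is named.

B: How high is the barrier at the geometry's own level?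

A: The calculation arrives at a barrier that comes to 28.8 kcal/mol in electronic energy above the reactant at its lowest located minimum at B3LYP-D3(BJ)/def2-SVP in the gas phase.

B: And at the single points, taking one change of name at a time?

A: With a new functional on the same basis set, the saddle point stands at a barrier that comes to 35.5 kcal/mol in electronic energy above the reactant at its lowest located minimum at ωB97X-D/def2-SVP//B3LYP-D3(BJ)/def2-SVP in the gas phase. With that functional kept and the basis set changed, the calculation on the same geometries gives a barrier that comes to 35.4 kcal/mol in electronic energy above the reactant at its lowest located minimum at ωB97X-D/def2-TZVP//B3LYP-D3(BJ)/def2-SVP in the gas phase.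

B: Now the reaction energies, in the same order.

A: The step carries a reaction energy that comes to -21.0 kcal/mol in electronic energy between the reactant and the product, each at its lowest located minimum at B3LYP-D3(BJ)/def2-SVP in the gas phase. Next comes a reaction energy that comes to -22.5 kcal/mol in electronic energy between the reactant and the product, each at its lowest located minimum at ωB97X-D/def2-SVP//B3LYP-D3(BJ)/def2-SVP in the gas phase. On the same geometries, the remaining level brings a reaction energy that comes to -18.9 kcal/mol in electronic energy between the reactant and the product, each at its lowest located minimum at ωB97X-D/def2-TZVP//B3LYP-D3(BJ)/def2-SVP in the gas phase.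

B: Back to the barrier. How far does the new functional stand from the geometry's own level?

A: Set against B3LYP-D3(BJ)/def2-SVP, ωB97X-D/def2-SVP//B3LYP-D3(BJ)/def2-SVP raises the barrier, counted from the reactant at its lowest located minimum, by 6.7 kcal/mol; both barriers are in electronic energy in the gas phase.

B: And with the other basis set?

A: Set against B3LYP-D3(BJ)/def2-SVP, ωB97X-D/def2-TZVP//B3LYP-D3(BJ)/def2-SVP raises the barrier, counted from the reactant at its lowest located minimum, by 6.6 kcal/mol; both barriers are in electronic energy in the gas phase.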